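In the reaction `C1CC1[N+:8](=[CH2:4])[O-:2].FC(F)(F)C[C:9]#[CH:3]>>FC(F)(F)C[C:9]1=[CH:3][O:2][N:8](C2CC2)[CH2:4]1`, a cyclopropyl ring sits on N8, the atom with the formal positive charge. That nitrogen is also bonded to the methylene carbon C4 and to O2, which bears the formal negative charge. On the other partner, C3 is the terminal alkyne carbon and carries a hydrogen, while C9 carries a methylene group that ends in a trifluoromethyl group. The step drawn here, read from left to right, is a 1,3-dipolar cycloaddition of a nitrone to an alkyne. Two bonds form, C4-C9 and O2-C3, and they close a five-membered ring in the product. C4-N8 drops to a single bond, and C9-C3, a triple bond on the left, stands as a double bond in that ring.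

The saddle point and the minima on both sides were optimised at B3LYP-D3(BJ)/def2-SVP, and at the saddle point the reacting atoms form a ring of five atoms. Every other level named here is a single point on those geometries. How high is the barrier at the geometry's own level? What do the other levels give for this one saddle point, and how far does each stand from the first value?

What follows is electronic energy at B3LYP-D3(BJ)/def2-SVP in the gas phase, with each barrier counted from the separated molecules, wherever nothing else is named. For the optimised saddle point, the calculation finds a barrier that comes to 8.0 kcal/mol above the separated molecules, in electronic energy at B3LYP-D3(BJ)/def2-SVP in the gas phase. With the dispersion term left out, the single points on those geometries give a barrier that comes to 15.7 kcal/mol above the separated molecules, in electronic energy at B3LYP/def2-SVP//B3LYP-D3(BJ)/def2-SVP in the gas phase. With the dispersion term kept and a second basis set in place, the saddle point carries a barrier that comes to 7.4 kcal/mol above the separated molecules, in electronic energy at B3LYP-D3(BJ)/6-31G(d)//B3LYP-D3(BJ)/def2-SVP in the gas phase. A different functional and basis set give a barrier that comes to 12.9 kcal/mol above the separated molecules, in electronic energy at M06-2X/6-311+G(d,p)//B3LYP-D3(BJ)/def2-SVP in the gas phase. Next comes a barrier that comes to 13.7 kcal/mol above the separated molecules, in electronic energy at ωB97M-V/def2-TZVP//B3LYP-D3(BJ)/def2-SVP in the gas phase. The last single point returns a barrier that comes to 13.9 kcal/mol above the separated molecules, in electronic energy at ωB97X-D/6-311+G(d,p)//B3LYP-D3(BJ)/def2-SVP in the gas phase.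

Now the two ends of the step. The geometry's own level gives a reaction energy that comes to -51.7 kcal/mol between the separate, relaxed molecules of the two sides, in electronic energy at B3LYP-D3(BJ)/def2-SVP in the gas phase. With the dispersion term left out, the single points give a reaction energy that comes to -46.0 kcal/mol between the separate, relaxed molecules of the two sides, in electronic energy at B3LYP/def2-SVP//B3LYP-D3(BJ)/def2-SVP in the gas phase. The second basis set gives a reaction energy that comes to -53.7 kcal/mol between the separate, relaxed molecules of the two sides, in electronic energy at B3LYP-D3(BJ)/6-31G(d)//B3LYP-D3(BJ)/def2-SVP in the gas phase. The next single point gives a reaction energy that comes to -50.7 kcal/mol between the separate, relaxed molecules of the two sides, in electronic energy at M06-2X/6-311+G(d,p)//B3LYP-D3(BJ)/def2-SVP in the gas phase. After it comes a reaction energy that comes to -51.9 kcal/mol between the separate, relaxed molecules of the two sides, in electronic energy at ωB97M-V/def2-TZVP//B3LYP-D3(BJ)/def2-SVP in the gas phase. The last entry is a reaction energy that comes to -51.1 kcal/mol between the separate, relaxed molecules of the two sides, in electronic energy at ωB97X-D/6-311+G(d,p)//B3LYP-D3(BJ)/def2-SVP in the gas phase.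

What separates each level from the geometry's own? The dispersion term has a figure of its own: at B3LYP-D3(BJ)/def2-SVP, in electronic energy, the D3(BJ) dispersion term lowers the barrier, counted from the separated molecules, by 7.7 kcal/mol. For the second basis set, set against B3LYP-D3(BJ)/def2-SVP, B3LYP-D3(BJ)/6-31G(d)//B3LYP-D3(BJ)/def2-SVP moves the barrier, counted from the separated molecules, by 0.6 kcal/mol: the two values count as about the same; both barriers are in electronic energy in the gas phase. For the next level, set against B3LYP-D3(BJ)/def2-SVP, M06-2X/6-311+G(d,p)//B3LYP-D3(BJ)/def2-SVP raises the barrier, counted from the separated molecules, by 4.9 kcal/mol; both barriers are in electronic energy in the gas phase. For the level after that, set against B3LYP-D3(BJ)/def2-SVP, ωB97M-V/def2-TZVP//B3LYP-D3(BJ)/def2-SVP raises the barrier, counted from the separated molecules, by 5.7 kcal/mol; both barriers are in electronic energy in the gas phase. And for the last of the single points, set against B3LYP-D3(BJ)/def2-SVP, ωB97X-D/6-311+G(d,p)//B3LYP-D3(BJ)/def2-SVP raises the barrier, counted from the separated molecules, by 5.9 kcal/mol; both barriers are in electronic energy in the gas phase.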